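Student: How does this cation close its ring, and what does the closure cost?

Tutor: Let us take the bonds to be made and broken, and for those we need the drawing: `CC[C:3](C(=[OH+])[C:1](C)=[CH2:2])=[CH2:9]>>CC[C:3]1=C(O)[C+:1](C)[CH2:2][CH2:9]1`. One new bond has to be made, C2-C9, and the drawing shows no bond that breaks outright. C2-C1 drops to a single bond, and so do C3-C9 and the carbon-oxygen bond of the protonated carbonyl, while the bond from C3 to the carbonyl carbon rises to a double bond. The step drawn here, read from left to right, is a Nazarov cyclisation.

Now read the reactant atom by atom: `CC[C:3](C(=[OH+])[C:1](C)=[CH2:2])=[CH2:9]`. C3 carries the ethyl group and is double-bonded to the methylene end C9. C1 carries a methyl group and is double-bonded to the methylene end C2. Between C3 and C1 stands a single carbon, and that carbon carries the protonated oxygen, which holds the formal positive charge. So C2 and C9 are the outer ends of a chain of five carbons, and joining them closes a ring.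

The product `CC[C:3]1=C(O)[C+:1](C)[CH2:2][CH2:9]1` has a five-membered ring. In it, the formal positive charge stands on C1, C3 is double-bonded to the carbon that bears the hydroxyl group, and C2 and C9 are methylene carbons joined to each other.

For the numbers to come, the level is B3LYP-D3(BJ)/def2-SVP in the gas phase and the energies are given in electronic energy, unless something else is named; a barrier is counted from the minimum at the reactant end of the path. By bond order is meant the Wiberg bond order in the IAO basis, by charge the IAO charge.

Follow the pair C2 and C9 along the path: at 2% of the stretch of the path in which the bonds change the electronic energy at B3LYP-D3(BJ)/def2-SVP in the gas phase is 4.7 kcal/mol above the minimum at the reactant end of the path, with C2-C9 at 2.68 Å (bond order 0.10).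

Where does the transition state lie? The transition state lies at 44% of the stretch of the path in which the bonds change.

How high is the barrier? The calculation gives a barrier of 11.6 kcal/mol in electronic energy above the minimum at the reactant end of the path at B3LYP-D3(BJ)/def2-SVP in the gas phase. Beside it stands a barrier of 12.5 kcal/mol in electronic energy above the minimum at the reactant end of the path at ωB97M-V/def2-TZVP//B3LYP-D3(BJ)/def2-SVP in the gas phase.

How far has the bond change come at the transition state? Judged by how far the bond change has come at the transition state, 35% (under 40% early, over 60% late), the transition state is early; the per cent of the stretch says where it lies on the way, which is another measure.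

Where along the stretch does C2-C9 reach the middle of its change? C2-C9 is half changed at 54% of the stretch of the path in which the bonds change. The path has a single stage.

Now look at C2 and C9 again: at 97% of the stretch of the path in which the bonds change the electronic energy at B3LYP-D3(BJ)/def2-SVP in the gas phase is 11.9 kcal/mol below the minimum at the reactant end of the path, with C2-C9 at 1.58 Å (bond order 0.95). The point at 97% of that stretch is not the path's end: its energy stands 9.2 kcal/mol above the minimum at the product end of the path. The step has a reaction energy in electronic energy between the minima at the two ends of the path at B3LYP-D3(BJ)/def2-SVP in the gas phase that comes to -21.1 kcal/mol.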